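On the left of `CCC[C:9]#[N+:2][N-:3]C.C[N:7]=[CH2:8]>>CCC[C:9]1=[N:2][N:3](C)[CH2:8][N:7]1C`, C9 carries a propyl group and is joined by a triple bond to N2, the atom with the formal positive charge. Next to N2 stands N3, with the formal negative charge and a methyl group. In the second molecule, N7 carries a methyl group, C8 carries two hydrogens, and the two atoms share a double bond. The step drawn here, read from left to right, is a 1,3-dipolar cycloaddition of a nitrile imine to an imine. Two bonds form, C9-N7 and N3-C8, and the product contains a ring of five atoms, with a propyl group on C9 and methyl groups on N3 and N7. The N7-C8 bond drops to a single bond, and C9-N2 is drawn as a double bond on the right. At the saddle point, the reacting atoms C9, N2, N3, C8 and N7 form a ring of five atoms.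

The saddle point and the minima on both sides were optimised at B3LYP-D3(BJ)/def2-SVP; every other level here is a single point on those geometries. Two questions stand open. How high is the barrier at the geometry's own level, and how far does the number differ from level to level? Here the level is B3LYP-D3(BJ)/def2-SVP in the gas phase, energies are told in electronic energy and a barrier is measured from the complex of the two partners, save where something else is named. The calculation gives a barrier that comes to 7.4 kcal/mol above the complex of the two partners, in electronic energy at B3LYP-D3(BJ)/def2-SVP in the gas phase. The whole step carries a -55.5 kcal/mol reaction energy between the minima at the two ends of the path, in electronic energy at B3LYP-D3(BJ)/def2-SVP in the gas phase.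

The functional changes next, while the basis set stays, and the level is PBE0-D3(BJ)/def2-SVP. The single points on the saddle point and the minima yield a barrier that comes to 6.6 kcal/mol above the complex of the two partners, in electronic energy at PBE0-D3(BJ)/def2-SVP//B3LYP-D3(BJ)/def2-SVP in the gas phase. For the step as a whole there is a -65.4 kcal/mol reaction energy between the minima at the two ends of the path, in electronic energy at PBE0-D3(BJ)/def2-SVP//B3LYP-D3(BJ)/def2-SVP in the gas phase. With B3LYP-D3(BJ)/def2-SVP as the reference, PBE0-D3(BJ)/def2-SVP//B3LYP-D3(BJ)/def2-SVP moves the barrier, counted from the complex of the two partners, by no more than 0.8 kcal/mol, in electronic energy in the gas phase: the two values count as about the same.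

The two remaining levels use another basis set, and each has a functional of its own. What does ωB97M-V/def2-TZVP give for this saddle point? The answer is a barrier that comes to 9.3 kcal/mol above the complex of the two partners, in electronic energy at ωB97M-V/def2-TZVP//B3LYP-D3(BJ)/def2-SVP in the gas phase. The two ends of the step stand at a -61.4 kcal/mol reaction energy between the minima at the two ends of the path, in electronic energy at ωB97M-V/def2-TZVP//B3LYP-D3(BJ)/def2-SVP in the gas phase. With B3LYP-D3(BJ)/def2-SVP as the reference, ωB97M-V/def2-TZVP//B3LYP-D3(BJ)/def2-SVP gives a barrier, counted from the complex of the two partners, that is 1.9 kcal/mol higher, in electronic energy in the gas phase.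

One level remains, ωB97X-D/def2-TZVP. Its single points yield a barrier that comes to 10.6 kcal/mol above the complex of the two partners, in electronic energy at ωB97X-D/def2-TZVP//B3LYP-D3(BJ)/def2-SVP in the gas phase. The whole step here carries a -59.8 kcal/mol reaction energy between the minima at the two ends of the path, in electronic energy at ωB97X-D/def2-TZVP//B3LYP-D3(BJ)/def2-SVP in the gas phase. With B3LYP-D3(BJ)/def2-SVP as the reference, ωB97X-D/def2-TZVP//B3LYP-D3(BJ)/def2-SVP gives a barrier, counted from the complex of the two partners, that is 3.2 kcal/mol higher, in electronic energy in the gas phase.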